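`C[C:9](=O)[O:7]/[CH:1]=[CH:6]\[CH:3]=[N:4]\c1ccc(C(F)(F)F)cc1`

Look at the groups around the reacting atoms: an acetyl group sits on O7, O7 is joined to C1 of a three-carbon chain, and at the far end of that chain N4 carries an aryl ring with a trifluoromethyl group. Here is the step as drawn: `C[C:9](=O)[O:7]/[CH:1]=[CH:6]\[CH:3]=[N:4]\c1ccc(C(F)(F)F)cc1>>C[C:9](=O)[N:4](c1ccc(C(F)(F)F)cc1)/[CH:3]=[CH:6]\[CH:1]=[O:7]`.

The step drawn here, read from left to right, is a 1,5-shift of an acyl group from oxygen to nitrogen.

What has to change? N4-C9 forms and O7-C9 breaks. Along the chain, C3-C6 rises to a double bond, C1-O7 rises to a double bond, N4-C3 drops to a single bond and C6-C1 drops to a single bond.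

What should the barrier look like from the structures? The forecaster thought the trifluoromethyl group would pull electron density from N4 and would raise the barrier. The conjugated chain should help O7 depart. The forecaster reasoned that C9 would have to pass through a tetrahedral arrangement. And the overall energy? The forecaster reasoned that the amide of the product would outweigh the ester of the reactant and that the aldehyde carbonyl would outweigh the imine. So the step should run downhill.

Now you need a convention: the level is ωB97M-V/def2-TZVP//B3LYP-D3(BJ)/def2-SVP in the gas phase and the energies are given in electronic energy, unless something else is named; a barrier is counted from the reactant at its lowest located minimum. How high is the barrier, then? The calculation gives a 16.5 kcal/mol barrier in electronic energy above the reactant at its lowest located minimum at ωB97M-V/def2-TZVP//B3LYP-D3(BJ)/def2-SVP in the gas phase. The blind forecast of 27.0 kcal/mol for the barrier in electronic energy above the reactant at its lowest located minimum at ωB97M-V/def2-TZVP//B3LYP-D3(BJ)/def2-SVP in the gas phase was 10.5 kcal/mol too high.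

From where do you count? The minimum at the reactant end of the path is a second starting point, and from it you get a 12.0 kcal/mol barrier in electronic energy above the minimum at the reactant end of the path at ωB97M-V/def2-TZVP//B3LYP-D3(BJ)/def2-SVP in the gas phase.

How does the barrier move with the level of theory? Keeping the structures of the saddle point and of the minima on both sides as B3LYP-D3(BJ)/def2-SVP gave them, the barrier in electronic energy above the reactant at its lowest located minimum in the gas phase is 13.5 kcal/mol at B3LYP-D3(BJ)/def2-SVP, 19.1 kcal/mol at B3LYP/6-31G(d), 14.3 kcal/mol at B3LYP-D3(BJ)/6-31G(d), 12.9 kcal/mol at PBE0-D3(BJ)/def2-SVP and 16.5 kcal/mol at ωB97M-V/def2-TZVP. Take the shifts one at a time. Set against B3LYP-D3(BJ)/def2-SVP, B3LYP/6-31G(d)//B3LYP-D3(BJ)/def2-SVP raises the barrier, counted from the reactant at its lowest located minimum, by 5.5 kcal/mol, both in electronic energy in the gas phase. Next, set against B3LYP-D3(BJ)/def2-SVP, B3LYP-D3(BJ)/6-31G(d)//B3LYP-D3(BJ)/def2-SVP moves the barrier, counted from the reactant at its lowest located minimum, by 0.8 kcal/mol, which counts as about the same, both in electronic energy in the gas phase. Then, set against B3LYP-D3(BJ)/def2-SVP, PBE0-D3(BJ)/def2-SVP//B3LYP-D3(BJ)/def2-SVP moves the barrier, counted from the reactant at its lowest located minimum, by 0.7 kcal/mol, which counts as about the same, both in electronic energy in the gas phase.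

And if you leave the gas phase? Going from the gas phase to a conductor-like polarizable continuum model of acetonitrile at B3LYP-D3(BJ)/def2-SVP, in electronic energy, moves the barrier, counted from the reactant at its lowest located minimum, by 0.6 kcal/mol, which counts as about the same. Next, going from the gas phase to the SMD (solvation model based on density) continuum model of acetonitrile at B3LYP-D3(BJ)/def2-SVP, in electronic energy, moves the barrier, counted from the reactant at its lowest located minimum, by 0.8 kcal/mol, which counts as about the same. Then, going from the gas phase to a conductor-like polarizable continuum model of toluene at B3LYP-D3(BJ)/def2-SVP, in electronic energy, moves the barrier, counted from the reactant at its lowest located minimum, by 0.2 kcal/mol, which counts as about the same. Finally, going from the gas phase to the SMD (solvation model based on density) continuum model of toluene at B3LYP-D3(BJ)/def2-SVP, in electronic energy, moves the barrier, counted from the reactant at its lowest located minimum, by 0.7 kcal/mol, which counts as about the same.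

Where does the step lead? The path ends with a reaction energy of -2.8 kcal/mol in electronic energy between the minima at the two ends of the path at ωB97M-V/def2-TZVP//B3LYP-D3(BJ)/def2-SVP in the gas phase. The same minima show a reaction energy of -4.0 kcal/mol in electronic energy between the minima at the two ends of the path at B3LYP-D3(BJ)/def2-SVP in the gas phase. The two sides give a reaction energy of 0.0 kcal/mol in electronic energy between the separate, relaxed molecules of the two sides at ωB97M-V/def2-TZVP//B3LYP-D3(BJ)/def2-SVP in the gas phase. The blind forecast of -17.0 kcal/mol for the reaction energy in electronic energy between the separate, relaxed molecules of the two sides at ωB97M-V/def2-TZVP//B3LYP-D3(BJ)/def2-SVP in the gas phase was 17.0 kcal/mol too low.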